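`C[C@@:8]1(c2ccc(Cl)cc2)[CH2:1][C:4](=O)[O:2]1`

A methyl group and a para-chlorophenyl ring sit on the reacting carbon C8, whose two remaining neighbours are the methylene carbon C1 and the ring oxygen O2, in the step `C[C@@:8]1(c2ccc(Cl)cc2)[CH2:1][C:4](=O)[O:2]1>>C[C:8](c1ccc(Cl)cc1)=[O:2].O=[C:4]=[CH2:1]`. The step drawn here, read from left to right, is a [2+2] cycloreversion of a beta-lactone to a ketene and a carbonyl compound.

The reactant is a lactone with a four-membered ring: C8 is bonded to C1, C1 to C4, C4 to O2, and O2 back to C8. C4 is the carbonyl carbon of the ester group; beyond its two ring bonds it carries a double bond to an oxygen that has no label. C1 bears two hydrogens and no other substituent. C8 bears four different groups, namely the methyl group, the aryl ring, C1 and O2, and it is the one stereocentre of the molecule, with its configuration given in the drawing. The chlorine stands para to C8 on the aryl ring.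

Every bond of the four-membered ring changes. C1-C8 breaks and O2-C4 breaks; these two bonds share no atom. C1-C4 rises to a double bond, and C8-O2 rises to a double bond. The bonds from C8 to the methyl group and to the aryl ring stay as drawn, and the hydrogens on C1 stay on C1.

One molecule gives two. In the ketone `C[C:8](=[O:2])c1ccc(Cl)cc1`, C8 is a carbonyl carbon and the stereocentre is gone. In the ketene `[CH2:1]=[C:4]=O`, C4 carries a double bond to each of its two neighbours, and C1 is a methylene end.

B3LYP-D3(BJ)/def2-SVP for energies, geometries and harmonic frequencies alike, an ideal gas at 298.15 K and 1 atm; in this class one molecule passes through the saddle point, and barriers count from the reactant at its lowest located minimum. A Gibbs free energy of activation adds to the electronic barrier the changes in zero-point energy, thermal enthalpy and, times minus the temperature, entropy. In electronic energy 47.0 kcal/mol, in free energy 43.9 kcal/mol: this reaction's correction comes to -3.1 kcal/mol. The entropy term alone comes to -0.6 kcal/mol: a single molecule keeps its translation and nearly all its rotation on the way to the saddle point. 166 reactions counted for the class: a median correction of -3.4 kcal/mol, four in five between -4.2 kcal/mol and -2.7 kcal/mol; here it lies inside that range. What to try on a further reaction of the class: take off 3.4 kcal/mol, allow a margin of 0.8 kcal/mol; at least four cases in five stayed inside that. Here: 43.6 kcal/mol with the median correction, 43.9 kcal/mol by the calculation: 0.3 kcal/mol apart, inside the margin.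

How often such an estimate holds was counted on some computed cases of the class; for further cases it may hold less often.

B3LYP-D3(BJ)/def2-SVP puts this step's electronic barrier too low: on the same geometries ωB97M-V/def2-TZVP gives 54.0 kcal/mol.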